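`CC(C)C[C:5]1=[CH:8][CH2:9][C:2](=[O:1])[C@@H:4]1C`

An isobutyl group sits on C5, a methyl group and a hydrogen sit on C4, and the carbonyl oxygen O1 sits on C2. C8 bears one hydrogen, and C9 is a bare methylene. C5 and C8 share a double bond. C2 stands between C4 and C9, C4 is joined to C5, and C9 is joined to C8. The ketone is a five-membered ring.

The step is drawn as `CC(C)C[C:5]1=[CH:8][CH2:9][C:2](=[O:1])[C@@H:4]1C>>CC(C)C/[C:5]([CH:8]=[CH2:9])=[CH:4]\C.[C-:2]#[O+:1]`. The step drawn here, read from left to right, is a cheletropic loss of carbon monoxide from a cyclic ketone to a diene.

Which bonds have to change? Two bonds break, C9-C2 and C4-C2, so C2 leaves the ring and takes O1 with it. Each of these two bonds runs from C2 to a ring carbon next to the double bond: C4 stands next to C5, and C9 stands next to C8. C9-C8 rises to a double bond and C5-C4 rises to a double bond, while C8-C5 drops to a single bond. The four remaining ring carbons thus make up the chain of the diene, with the isobutyl group on C5 and the methyl group on C4. C2-O1, a double bond in the ketone, is drawn on the right as the triple bond of carbon monoxide.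

How many stages might the path have? The forecaster reasoned that no intermediate could lie between the cyclic ketone and the separated fragments. The forecaster concluded that the path would run in a single stage through one transition state.

Would the two breaking bonds go at the same pace? Their ring carbons differ: C4 carries a methyl group, and C9 carries none. The forecaster reasoned that partial radical or cationic character would be better stabilized at the substituted C4. The forecaster expected C4-C2 to lengthen ahead of C9-C2.

What would the climb cost? The forecaster reasoned that two strong carbon-carbon bonds would have to stretch before the diene conjugation and the stronger carbon-oxygen bond could pay back. The forecaster judged that the fragmentation would be slow and would need high temperatures.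

Where would the top of the climb lie? The products were expected to lie above the reactant in electronic energy, and the forecaster concluded that the transition state would be central.

What does the calculation say of the stages? The blind forecast that the path would run in one stage holds: the path runs in one stage.

Two conventions are needed to read the path. Throughout, unless something else is named, an energy here is an electronic energy at B3LYP-D3(BJ)/def2-SVP in the gas phase, and a barrier is counted from the minimum at the reactant end of the path. In what comes, by bond order is meant the Wiberg bond order in the IAO basis, by charge the IAO charge.

How do the two bonds to C2 stand near the start of the stretch in which the bonds change? 3% into the stretch of the path in which the bonds change, the electronic energy at B3LYP-D3(BJ)/def2-SVP in the gas phase stands at 19.5 kcal/mol above the minimum at the reactant end of the path; C9-C2 is 1.59 Å long (bond order 0.91), C4-C2 is 1.63 Å long (0.88).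

Where on the path does the transition state stand? The transition state lies at 51% of the stretch of the path in which the bonds change. The blind forecast that the transition state would be central holds: judged by how far the bond changes have come, the transition state is central.

How high is that point? The calculation finds a barrier in electronic energy above the minimum at the reactant end of the path at B3LYP-D3(BJ)/def2-SVP in the gas phase that comes to 52.2 kcal/mol. Beside it stands a barrier in electronic energy above the minimum at the reactant end of the path at ωB97M-V/def2-TZVP//B3LYP-D3(BJ)/def2-SVP in the gas phase that comes to 54.9 kcal/mol. On the height of the climb, the blind forecast of 47.0 kcal/mol for the barrier in electronic energy above the minimum at the reactant end of the path at B3LYP-D3(BJ)/def2-SVP in the gas phase was 5.2 kcal/mol too low.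

In what sequence do the two bonds to C2 change? The place to look is the point on the path where each of them has come to the middle of its change. C9-C2 is half changed at 46% of the stretch of the path in which the bonds change, and C4-C2 is half changed at 46% of that stretch. C4-C2 and C9-C2 are about equally far along at the transition state. The blind forecast that C4-C2 would change before C9-C2 along the path does not hold: along the path C4-C2 and C9-C2 change together.

How do the same two bonds stand beyond the transition state, and how much energy is still to come? 73% into the stretch of the path in which the bonds change, the electronic energy at B3LYP-D3(BJ)/def2-SVP in the gas phase stands at 45.9 kcal/mol above the minimum at the reactant end of the path; C9-C2 is 2.40 Å long (bond order 0.15), C4-C2 is 2.36 Å long (0.16). At 73% of that stretch the path is not yet at its end: the energy there lies 17.7 kcal/mol above the minimum at the product end of the path. The step as a whole has a 28.2 kcal/mol reaction energy in electronic energy between the minima at the two ends of the path at B3LYP-D3(BJ)/def2-SVP in the gas phase.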